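Let us put `C/[C:1](N)=[C:9](/C)[C:3](=[O:4])[OH:6]` on the board and read it as drawn. C9 carries a methyl group and the carboxyl carbon C3. C9 is joined by a double bond to C1, and C1 carries a methyl group and the amino group. On C3 sit the carbonyl oxygen O4 and the hydroxyl oxygen O6. The product is `C[C:9](=[C:3]=[O:4])[C@:1](C)(N)[OH:6]`. There O6, still with its hydrogen, stands on C1, next to the amino group and the methyl group, and C3 keeps only O4 and C9.

With labels the step is `C/[C:9]([C:3](=[O:4])[OH:6])=[C:1](/C)N>>C[C:9](=[C:3]=[O:4])[C@:1](C)(N)[OH:6]`. We read the changes off the two drawings. C1-O6 forms. C3-O6 breaks. C9-C1 drops to a single bond. C3-C9 rises to a double bond. The hydroxyl group walks from the carboxyl carbon across to the carbon that bears the nitrogen. At the saddle point C1, C9, C3 and O6 form a ring of four atoms, and O4 stands outside that ring, on C3.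

The saddle point and the minima on both sides of it were optimised at B3LYP-D3(BJ)/def2-SVP; every other level is a single point on those structures. We ask two things. How high is the barrier for this hydroxyl shift at each of the levels? How does the energy of the product end compare with the reactant end at each of them?

A word on bookkeeping comes ahead of the energies: what follows is electronic energy at B3LYP-D3(BJ)/def2-SVP in the gas phase wherever nothing else is named, with each barrier counted from the minimum at the reactant end of the path.

Now the barriers: keeping the structures of the saddle point and of the minima on both sides as B3LYP-D3(BJ)/def2-SVP gave them, the barrier in electronic energy above the minimum at the reactant end of the path in the gas phase is 51.8 kcal/mol at B3LYP-D3(BJ)/def2-SVP, 51.8 kcal/mol at B3LYP/def2-SVP and 51.4 kcal/mol at ωB97M-V/def2-TZVP.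

Next, the reaction energies. For the geometry's own level we write down a reaction energy of 31.5 kcal/mol in electronic energy between the minima at the two ends of the path at B3LYP-D3(BJ)/def2-SVP in the gas phase. Leaving the dispersion term out, the calculation gives a reaction energy of 31.9 kcal/mol in electronic energy between the minima at the two ends of the path at B3LYP/def2-SVP//B3LYP-D3(BJ)/def2-SVP in the gas phase. The third entry on the board is a reaction energy of 27.7 kcal/mol in electronic energy between the minima at the two ends of the path at ωB97M-V/def2-TZVP//B3LYP-D3(BJ)/def2-SVP in the gas phase.

Then the shifts of the barrier against the geometry's own level, in the same order. At B3LYP-D3(BJ)/def2-SVP, in electronic energy, the D3(BJ) dispersion term moves the barrier, counted from the minimum at the reactant end of the path, by 0.0 kcal/mol, which counts as about the same. For the remaining level, set against B3LYP-D3(BJ)/def2-SVP, ωB97M-V/def2-TZVP//B3LYP-D3(BJ)/def2-SVP moves the barrier, counted from the minimum at the reactant end of the path, by 0.4 kcal/mol, which counts as about the same, both in electronic energy in the gas phase.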